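`N#C[c:6]1[cH:1][cH:9]o[cH:3]1.C=C[CH:7]=[O:8]`

Let us draw the ring of atoms in which the bonds change: C3, C6, C1 and C9 of the furan, C7 and O8 of the aldehyde. At the saddle point these six reacting atoms close a ring, and the approach is endo.

The furan is `N#C[c:6]1[cH:1][cH:9]o[cH:3]1`, with its cyano group on C6. The other molecule is `C=C[CH:7]=[O:8]`, and here the carbonyl group reacts while the vinyl group stays a bystander on C7. Two bonds form: C3-C7 is a new bond, and C9-O8 is a new bond. Inside the furan, C3-C6 drops to a single bond and C1-C9 drops to a single bond, while C6-C1 rises to a double bond. In the aldehyde, C7-O8 drops to a single bond. What we end with is the bicyclic acetal `C=C[C@H:7]1[C@@H:3]2O[C@@H:9]([CH:1]=[C:6]2C#N)[O:8]1`.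

All geometries come from B3LYP-D3(BJ)/def2-SVP in the gas phase; the other levels are single points on those structures. We need a convention for the energies: unless something else is named, an energy here is an electronic energy at B3LYP-D3(BJ)/def2-SVP in the gas phase, and a barrier is counted from the separated molecules.

Now the questions for the board. How high is the barrier at the geometry's own level? What does a change of basis set with the same functional do to it? And what does the other functional in that basis set do?

We take the shifts one by one. For the basis set, going from B3LYP-D3(BJ)/def2-SVP to B3LYP-D3(BJ)/def2-TZVP//B3LYP-D3(BJ)/def2-SVP, in electronic energy in the gas phase, raises the barrier, counted from the separated molecules, by 3.2 kcal/mol. For the second change of level, going from B3LYP-D3(BJ)/def2-SVP to ωB97M-V/def2-TZVP//B3LYP-D3(BJ)/def2-SVP, in electronic energy in the gas phase, raises the barrier, counted from the separated molecules, by 1.4 kcal/mol.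

Then the barriers themselves, in the same order. The optimised structures yield a barrier in electronic energy above the separated molecules at B3LYP-D3(BJ)/def2-SVP in the gas phase that comes to 26.5 kcal/mol. Next on the board we write a barrier in electronic energy above the separated molecules at B3LYP-D3(BJ)/def2-TZVP//B3LYP-D3(BJ)/def2-SVP in the gas phase that comes to 29.7 kcal/mol. The third entry is a barrier in electronic energy above the separated molecules at ωB97M-V/def2-TZVP//B3LYP-D3(BJ)/def2-SVP in the gas phase that comes to 27.9 kcal/mol.

The reaction energies get their own corner. We start with a reaction energy in electronic energy between the separate, relaxed molecules of the two sides at B3LYP-D3(BJ)/def2-SVP in the gas phase that comes to 8.6 kcal/mol. Beside it stands a reaction energy in electronic energy between the separate, relaxed molecules of the two sides at B3LYP-D3(BJ)/def2-TZVP//B3LYP-D3(BJ)/def2-SVP in the gas phase that comes to 12.8 kcal/mol. The calculation closes the row with a reaction energy in electronic energy between the separate, relaxed molecules of the two sides at ωB97M-V/def2-TZVP//B3LYP-D3(BJ)/def2-SVP in the gas phase that comes to 4.3 kcal/mol.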